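Student: What is the barrier of this step, and what margin do I keep on a further step of its kind?

Tutor: Start with the drawing, `C[CH:7](C)[O:4][NH:2]C(N)=O>>C[CH:7](C)[N@H+:2](C(N)=O)[O-:4]`. C7 is the central carbon of an isopropyl group: it carries two methyl groups and one hydrogen. Its neighbour O4 is bonded to C7 and N2 and to nothing else. N2 carries one hydrogen and a carbamoyl group, whose carbonyl carbon bears an amino group. Sorted by what happens to the bonds, this step stands with steps that start from one molecule, from two public data sets, recomputed at one level, in which likewise a carbon-nitrogen bond forms and a carbon-oxygen bond breaks. The class takes in which changing bonds share an atom and leaves out all else in a structure; in size the members go up to 10 non-hydrogen atoms.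

The reactant, `C[CH:7](C)[O:4][NH:2]C(N)=O`, is one neutral molecule, a urea with an isopropoxy group on one of its two nitrogens, and none of its atoms carries a formal charge. Two bonds change: C7-O4 breaks and C7-N2 forms. The atom they share is C7, the one carbon among the reacting atoms, and through it the isopropyl group is bound to oxygen on the left of the arrow and to nitrogen on the right. The product, `C[CH:7](C)[N@@H+:2]([O-:4])C(N)=O`, has C7-N2 as its new bond. N2 now bears four groups, the isopropyl group, its hydrogen, the carbamoyl group and O4, and has a formal positive charge. O4 now has N2 as its single bonding partner and a formal negative charge. The net charge of the molecule is zero on both sides of the arrow.

B3LYP-D3(BJ)/def2-SVP for energies, geometries and harmonic frequencies alike, an ideal gas at 298.15 K and 1 atm; in this class one molecule passes through the saddle point, and barriers count from the minimum at the reactant end of the path. Three terms lead from the electronic barrier to the free energy of activation: zero-point energy, thermal enthalpy, and minus the temperature times the entropy, each as a change. For this step the calculation gives 73.5 kcal/mol in electronic energy and 70.7 kcal/mol in free energy: its correction is -2.8 kcal/mol. Taken alone the entropy term amounts to -0.6 kcal/mol; with one molecule, translation is kept and rotation nearly so, and what changes is vibration. Four in five of 111 counted steps of the class show a correction from -2.4 kcal/mol to -0.5 kcal/mol, median -1.6 kcal/mol; this step's correction lies under that range. With 1.6 kcal/mol taken off, the electronic barrier met the barrier in free energy within 1.1 kcal/mol in at least four of five counted steps; the same serves for a further step of the class. Tried on this step: 73.5 kcal/mol with 1.6 kcal/mol taken off comes to 71.9 kcal/mol; the calculation gives 70.7 kcal/mol: 1.2 kcal/mol off, outside the margin.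

How often such an estimate holds was counted on some computed cases of the class; for further cases it may hold less often.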